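How high is the barrier for this step, and what does its transition state look like: `CC(=O)N1[CH2:4][CH:5]=[C:3](c2ccccc2)[CH2:9]1>>CC(=O)n1[cH:4][cH:5][c:3](-c2ccccc2)[cH:9]1.[H][H]`?

The forecaster pictured H4 leaving C4 and H9 leaving C9 in the same motion, with the two hydrogens meeting as they go. As drawn, from left to right, this step is a loss of dihydrogen from a five-membered ring (a 1,4-elimination across the ring).

Look at the drawing with that picture in mind. The ring holds five atoms: the nitrogen, C4, C5, C3 and C9. C4 and C9 are both joined to the nitrogen, and they flank the C5-C3 double bond. An acetyl group sits on the nitrogen and a phenyl group on C3. In the product C4-C5 and C3-C9 gain double-bond character, and C5-C3 drops to a single bond.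

The forecaster reasoned that neither substituent would stand directly on a breaking bond. It reasoned that the acetyl and phenyl groups would mostly affect the thermodynamics and leave the barrier alone. The forecaster expected the cost to lie in the geometry: two hydrogens would have to converge across the ring while the carbons flatten. It expected that cost to keep the barrier up despite the gain from forming the product and from releasing a small molecule. It expected both carbon-hydrogen bonds to be strongly stretched at the saddle point. The hydrogen-hydrogen contact should be near bonding distance but still longer than in free dihydrogen. The forecaster judged bond breaking and bond making to be comparably advanced, and it concluded that the transition state would be central.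

Now to the calculation, and to the saddle point itself. The optimised structure has a single imaginary frequency of 1688i cm-1, and the path has a single stage.

Take the C9 side next, where the structures have C9-H9 at 1.11 Å at the reactant end of the path and C9-H9 at 1.49 Å at the transition state. The forecast of 1.50 Å for C9-H9 is 0.01 Å longer than the calculated value and counts as a hit. The C4 side has H4-C4 at 1.11 Å at the reactant end of the path and H4-C4 at 1.53 Å at the transition state. C9-H9 at the transition state, 1.49 Å, is shorter than H4-C4, 1.53 Å.

Between the two hydrogens, the saddle point has H4-H9 at 1.09 Å at the transition state. The forecast of 0.98 Å for H4-H9 is 0.11 Å shorter than the calculated value. The departing molecule has H4-H9 at 0.76 Å at the product end of the path.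

The next question needs its measures defined: charges are IAO charges and bond orders are Wiberg bond orders in the IAO basis, at B3LYP-D3(BJ)/def2-SVP. Around the ring the saddle point has a C4-C5 bond order of 1.25 at the transition state, a C3-C9 bond order of 1.20 and a C5-C3 bond order of 1.55. The bonds to the two hydrogens show an H4-C4 bond order of 0.46, a C9-H9 bond order of 0.48 and an H4-H9 bond order of 0.41.

Set those against the two ends of the path. H4-C4 stands at 50% of its change in bond order, and C9-H9 stands at 48% of its change in bond order. H4-H9 stands at 41% of its change in bond order. The three forming and breaking bonds have made 46% of their change in bond order on average, and the blind forecast that the transition state would be central holds: this is a central transition state. H4-C4 and C9-H9 are about equally far along at the transition state.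

The imaginary mode gives a view of the motion at the saddle point. There, H4-H9 makes up 56% of the stretching of the three forming and breaking bonds in the imaginary mode, and H4-C4 makes up 22% of the stretching of the three forming and breaking bonds in the imaginary mode.

The charges on the two hydrogens complete the view. H4 moves from a charge of 0.13 e on H4 at the reactant end of the path to a charge of -0.01 e on H4 at the transition state. H9 moves from a charge of 0.14 e on H9 at the reactant end of the path to a charge of 0.00 e on H9 at the transition state.

That leaves the energy of the step. Barriers are counted from the minimum at the reactant end of the path; unless something else is named they are given in free energy (harmonic, 1 M), in the gas phase, at M06-2X/def2-TZVP//B3LYP-D3(BJ)/def2-SVP. For the step as a whole the calculation gives a 6.4 kcal/mol reaction energy in free energy (harmonic, 1 M) between the minima at the two ends of the path at M06-2X/def2-TZVP//B3LYP-D3(BJ)/def2-SVP in the gas phase. The climb comes out as a barrier in free energy (harmonic, 1 M) above the minimum at the reactant end of the path at M06-2X/def2-TZVP//B3LYP-D3(BJ)/def2-SVP in the gas phase that comes to 57.8 kcal/mol. The blind forecast of 42.0 kcal/mol for the barrier in free energy (harmonic, 1 M) above the minimum at the reactant end of the path at M06-2X/def2-TZVP//B3LYP-D3(BJ)/def2-SVP in the gas phase lies 15.8 kcal/mol under the calculated value.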